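How high is the barrier of the step `c1(ccccc1)[C@@]1([C:9]([c:4]2c(nc[nH]c2=O)O1)=[CH2:3])C.C1CC[CH:8]CC1>>C1C[CH:8]([CH2:3][C:9]2[c:4]3c([nH]cnc3O[C@]2(C)c2ccccc2)=O)CCC1`, and how long is the forming C3-C8 bond at the transition state?

At first sight of the structures the forecaster pictured an electron-rich radical meeting an alkene tied to an electron-poor ring. It reasoned that the carbonyl group and the ring nitrogens should withdraw density from the alkene. Polar effects should then lower the barrier by mixing in some charge transfer from the radical to the alkene. The forecaster assumed that attack at the terminal methylene carbon C3 would move the unpaired electron onto C9. It expected that new radical to be tertiary and delocalised into the ring. The step should therefore be clearly exothermic. The forecaster argued that the entropy penalty of bringing the two partners together would lie outside the barrier. It reasoned that the floppy pair should lose some soft motions on tightening into the transition state; these motions should add to the barrier. The forecaster judged the free energy barrier from these two contributions. It expected an early transition state to keep the forming bond long.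

In kind, the step is an attack of a carbon radical at the methylene end of a vinyl arene.

The substrate holds a five-membered ring fused to a six-membered ring. C3 is the methylene carbon, doubly bonded to C9 of the five-membered ring, and C8 is the radical carbon of the cyclohexyl ring. C3-C8 forms, C3-C9 drops to a single bond, and in the drawn product C9 carries the unpaired electron.

Barriers count from the two partners' complex, in gas-phase free energy (Grimme's treatment of low modes, at 298 K and 1 atm). The neural network potential OrbMol v2 yielded both energies and geometries.

Now the height of the step. The computation yields a 7.2 kcal/mol barrier. The blind guess of 7.0 kcal/mol for the barrier turned out 0.2 kcal/mol too low. The product side comes with a -27.1 kcal/mol reaction energy from the first minimum to the last. Just one starting arrangement and conformer of the partners was followed.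

What remains is geometry: how far have the changing bonds come at the saddle point? The exocyclic bond has a C3-C9 separation of 1.33 Å in the path's first minimum, a C3-C9 distance of 1.36 Å in the transition state and a C3-C9 distance of 1.49 Å at the product end. The neighbouring ring bond shows C9-C4 measuring 1.45 Å at the reactant end of the path, a C9-C4 distance of 1.44 Å in the transition structure and a C9-C4 distance of 1.39 Å at the path's end. The bond that forms has C3-C8 measuring 1.55 Å at the end of the path and a C3-C8 distance of 2.34 Å at the saddle. The forecast of 2.32 Å for C3-C8 came out 0.02 Å too short. The potential was built to copy ωB97M-V in def2-TZVPD.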